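Good morning, everyone; take the drawing and read off what sits where: `Clc1ccc([C:5]2=[C:4](Cl)[C@H:7]3CC[C@@H:6]2[C:9]3=[O:2])cc1>>[O+:2]#[C-:9].Clc1ccc([C:5]2=[CH:6]CC[CH:7]=[C:4]2Cl)cc1`. You see a carbonyl group, C9 double-bonded to O2, bridging C6 and C7 of a six-membered ring. What stands next to those two bridgeheads? C7 is bonded to C4, which carries a chlorine, and C6 is bonded to C5, which carries a chlorophenyl ring with its own chlorine para to the point of attachment. C4 and C5 share the one ring double bond of the reactant, and two methylene groups link C6 to C7.

What leaves? Look at the right-hand side: C9 and O2 stand alone as carbon monoxide, and the rest is a six-membered ring with no bridge.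

Which bonds must go? C7-C9 breaks and C6-C9 breaks, in the same step, and no bond forms as drawn. What happens at the atoms left behind? C7-C4 rises to a double bond and C5-C6 rises to a double bond, while C4-C5 drops to a single bond. C9-O2, drawn double on the left, is drawn triple on the right, with a formal positive charge on O2 and a formal negative charge on C9.

Now trace the product ring yourself: C6 is double-bonded to C5, C5 is single-bonded to C4, C4 is double-bonded to C7, and then the two methylene carbons lead back to C6. You have two double bonds joined through C4-C5. The chlorine on C4 and the aryl ring on C5 stay where they are drawn, and no hydrogen moves.

How high is the pass for this extrusion of carbon monoxide?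

No structure was relaxed in a solvent: each number there rests on single points at the gas-phase geometries and is set against the gas phase; energies are electronic, at B3LYP-D3(BJ)/def2-SVP, the barrier counted from the minimum at the reactant end of the path; 0.5 kcal/mol or less counts as about the same. For this extrusion the calculation arrives at a barrier of 35.9 kcal/mol in the gas phase. Acetonitrile raises the barrier by 1.2 kcal/mol in the conductor-like model and raises it by 2.3 kcal/mol in SMD. Toluene raises the barrier by 0.7 kcal/mol in the conductor-like model and raises it by 1.9 kcal/mol in SMD. Between the two solvents in the conductor-like model the barrier differs by 0.5 kcal/mol, which counts as about the same. Charges are IAO charges. The labelled atoms are the ring carbons C4, C5, C6 and C7 with the carbonyl carbon C9 and its oxygen O2, and the bonds that change at them are C7-C9, C6-C9, C7-C4, C5-C6, C9-O2 and C4-C5. Signs aside, the labelled atoms bear 0.41 e less charge at the transition state than at the reactant end of the path. Of every 100 steps computed alike whose labelled atoms bear over 0.10 e less charge, signs aside, at the transition state, acetonitrile in the conductor-like model lowers the barrier in 31, leaves it about the same in 36 and raises it in 33: this step is one of the 33 with the higher barrier; in SMD acetonitrile raises this step's barrier.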